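`O=[C:7]=[CH:6]/[CH:2]=[CH:1]\[CH:4]=[CH2:9]`

Both reactions share the same skeleton: an open chain of six carbons with C7, the carbon that carries the oxygen, at one end and the methylene end C9 at the other. In both, a new bond C7-C9 forms. C6-C2 and C1-C4 rise to double bonds, and C7-C6, C2-C1 and C4-C9 drop to single bonds. The products, `O=[C:7]1[CH:6]=[CH:2][CH:1]=[CH:4][CH2:9]1` and `CCC1=CC=CCC1=O`, are six-membered rings.

One thing differs: the group on C6, hydrogen in `[CH2:9]=[CH:4]/[CH:1]=[CH:2]\[CH:6]=[C:7]=O` and ethyl in `[CH2:9]=[CH:4]/[CH:1]=[CH:2]\[C:6](=[C:7]=O)CC`. C6 gains no new bond and loses none, but it is joined to C7, the atom that gains the new bond. The change therefore sits next to the closing site. What has to be known? Does the group on C6 touch the barrier at all, and in which direction? How far has the new bond come at each transition state, and how long is it there? Where does each step end?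

Energies first need a common footing: energies are given in electronic energy at ωB97M-V/def2-TZVP//B3LYP-D3(BJ)/def2-SVP in the gas phase, unless something else is named, and a barrier is counted from the reactant at its lowest located minimum. For the swap on C6, the calculation finds that going from the hydrogen member to the ethyl member lowers the barrier in electronic energy above the reactant at its lowest located minimum at ωB97M-V/def2-TZVP//B3LYP-D3(BJ)/def2-SVP in the gas phase by 1.6 kcal/mol, from 13.8 kcal/mol to 12.2 kcal/mol.

Now to each transition state. The one bond that forms is C7-C9, and its closing atom C7 is the neighbour of the changed atom. Its progress needs a measure: bond orders are Wiberg bond orders in the IAO basis, at B3LYP-D3(BJ)/def2-SVP. How far has this bond come in each member? Here the share of its change in bond order that C7-C9 has made at the transition state of the hydrogen member, 27%, and that at the transition state of the ethyl member, 25%, are about the same. And the distance itself? The optimised structures have C7-C9 measuring 2.23 Å at the transition state of the hydrogen member and C7-C9 measuring 2.26 Å at the transition state of the ethyl member. Where on the path does each transition state stand? In the calculation, the transition state is early in both members.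

Where does each step end, once the ring has closed? As computed, the reaction energy in electronic energy between the separate, relaxed molecules of the two sides at ωB97M-V/def2-TZVP//B3LYP-D3(BJ)/def2-SVP in the gas phase for the ethyl member, -30.9 kcal/mol, is lower than that for the hydrogen member, -26.1 kcal/mol.

A careful reader still has to ask how the two barriers look with the method that supplied the geometries. There, the barrier in electronic energy above the reactant at its lowest located minimum at B3LYP-D3(BJ)/def2-SVP in the gas phase for the hydrogen member, 11.3 kcal/mol, is higher than that for the ethyl member, 9.7 kcal/mol.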